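`CC(C)/[CH:9]=[S+:8]/[O-:6].Fc1cc(F)cc([C:2]#[CH:4])c1>>CC(C)[C@H:9]1[S:8][O:6][CH:4]=[C:2]1c1cc(F)cc(F)c1`

`CC(C)/[CH:9]=[S+:8]/[O-:6].c1ccc([C:2]#[CH:4])nc1>>CC(C)[C@H:9]1[S:8][O:6][CH:4]=[C:2]1c1ccccn1`

The pair shown is made of two reactions of a single class: from left to right as drawn, a 1,3-dipolar cycloaddition of a sulfine (a thiocarbonyl oxide) to an alkyne each time.

In the 3,5-difluorophenyl member and the 2-pyridyl member alike, the left-hand side holds the same sulfine: C9 carries an isopropyl group and a hydrogen and is doubly bonded to S8, and S8, with a positive formal charge, is bonded to O6, with a negative formal charge. Beside it stands a terminal alkyne with a triple bond between C2 and C4; C4 bears a hydrogen, and C2 bears the group that differs. The right-hand side of each reaction is a single molecule with a ring of five atoms, running from C9 through S8, O6, C4 and C2 back to C9. Two bonds are new on that side: C9-C2 and O6-C4. No bond is gone. C9-S8 drops to a single bond, C2-C4 is a double bond on the right-hand side, and the formal charges on S8 and O6 are absent there. The changed group is the aromatic ring on C2. In the 3,5-difluorophenyl member it is a phenyl ring with two fluorine atoms, each meta to the ring carbon bonded to C2. In the 2-pyridyl member it is a pyridine ring whose nitrogen is directly next to the ring carbon bonded to C2. On each side of both reactions this group sits on C2, an atom whose bonds change: on the left on the alkyne carbon, on the right on the ring carbon bonded to C9 and C4.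

The reaction energies compared are electronic ones, from the single level B3LYP-D3(BJ)/def2-SVP; a difference of 1.0 kcal/mol or less is too close to call; above that, the lower reaction energy is the more negative or less positive one; a reaction energy is, for both members, the difference between the separate, relaxed molecules of the two sides, left-hand side subtracted from right-hand side; the same structures, those optimised in the gas phase, are used in both media.

The 3,5-difluorophenyl member's reaction energy in the gas phase amounts to -66.9 kcal/mol, the 2-pyridyl member's to -71.2 kcal/mol, so that the 2-pyridyl member lies 4.3 kcal/mol lower.

The reaction energies in a conductor-like polarizable continuum model of acetonitrile are -62.7 kcal/mol (the 3,5-difluorophenyl member) and -65.0 kcal/mol (the 2-pyridyl member); the difference comes to 2.3 kcal/mol, and the lower value belongs to the 2-pyridyl member.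

Run the 2-pyridyl member's reaction forwards and the 3,5-difluorophenyl member's backwards, on paper: the energy of that exchange is the 2-pyridyl member's reaction energy less the 3,5-difluorophenyl member's.

On going from the gas phase to the conductor-like model of acetonitrile the reaction energy of the 3,5-difluorophenyl member shifts by +4.2 kcal/mol, the one of the 2-pyridyl member by +6.2 kcal/mol; with its sign, the difference is -4.3 kcal/mol before and -2.3 kcal/mol after the change, 2.0 kcal/mol apart.

For this class the count runs over 566 pairs, which draw on 461 reactions: 0.5 kcal/mol is the median size of a difference's change, 4.7 kcal/mol that of a reaction energy's shift; in eight pairs out of ten the change is 1.0 kcal/mol or less; of 435 pairs with a lower member in the gas phase, that member is still the lower in the conductor-like model of acetonitrile in 411, the other one in 1, and the call is too close in 23; this pair was itself counted.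

Given a further pair from this class, take the difference in the conductor-like model of acetonitrile to be its value in the gas phase: within 1.0 kcal/mol of that value eight times out of ten; the ranking is kept in 411 of 435 ranked pairs; single reaction energies are shifted at least twice as much, 4.7 kcal/mol against 0.5 kcal/mol in the median; whether the continuum model is right in itself, these counts do not say.

In this pair the difference changes by 2.0 kcal/mol, outside the rule's 1.0 kcal/mol; and the 2-pyridyl member keeps the lower reaction energy from the gas phase to the conductor-like model of acetonitrile.

How often such an estimate holds was counted on some computed cases of the class; for further cases it may hold less often.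

The def2-SVP basis is too small for the bonds of oxidised sulfur. On the same geometries the more reliable ωB97M-V/def2-TZVP gives gas-phase reaction energies of -53.4 kcal/mol for the 3,5-difluorophenyl member and -56.6 kcal/mol for the 2-pyridyl member.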